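In `C[Si](C)(C)O[CH2:2][C:5][Cl:9]>>C[Si](C)(C)O/[CH:2]=[CH:5]/[Cl:9]`, H2-C5 forms. H2-C2 breaks in the same step. The step drawn here, read from left to right, is a 1,2-shift of hydrogen in a singlet carbene. The reactant, `C[Si](C)(C)O[CH2:2][C:5][Cl:9]`, is built from three parts: a trimethylsilyl group, an oxygen atom that links silicon to C2, and a two-carbon chain that ends in a chlorine atom. The silicon atom has four bonds: three to methyl carbons and one to the oxygen. C2 is a methylene carbon, also with four bonds: to the oxygen, to C5, to H2 and to a second hydrogen atom. C5 is the carbene carbon. Its two neighbours in the drawing are C2 and Cl9, and it carries no hydrogen atom. H2 passes between two atoms that are directly bonded to each other, from C2 to C5, and no further atom lies between them. Reactant and product hold the same atoms, and no atom enters or leaves. The second hydrogen atom on C2 stays in place, as does the oxygen, and the drawing shows no change at the silicon atom or its methyl groups. Cl9 is attached to C5 on both sides of the reaction. C2-C5 rises to a double bond. In the product, `C[Si](C)(C)O/[CH:2]=[CH:5]/[Cl:9]`, a silyl enol ether, C2 bears the oxygen and one hydrogen atom, while C5 bears Cl9 and the former H2; the oxygen and the chlorine are drawn on opposite sides of the new double bond. Geometries from B3LYP-D3(BJ)/def2-SVP; on them electronic energies in the gas phase, barriers from the reactant at its lowest located minimum. At B3LYP/def2-SVP this step's barrier is 4.5 kcal/mol, at B3LYP-D3(BJ)/def2-SVP 4.0 kcal/mol: a move by -0.5 kcal/mol. The class's own record, 117 steps computed alike: a median move of +0.3 kcal/mol, eight of ten from 0.0 kcal/mol to +1.3 kcal/mol: this step lies under the lower end of that span. Between B3LYP/def2-SVP and B3LYP-D3(BJ)/def2-SVP the class's median move is small, +0.3 kcal/mol: on a next step of this class computed alike it is the allowance that counts: 1.0 kcal/mol around the barrier at B3LYP/def2-SVP with the median added, as in eight of ten or more of these steps. For this step the sum is 4.8 kcal/mol and the barrier at B3LYP-D3(BJ)/def2-SVP 4.0 kcal/mol: 0.8 kcal/mol apart, within the allowance; that allowance is the span's longer side: a step can lie beyond the nearer end of the span and within the allowance; without the median added the miss is 0.5 kcal/mol; this step is one of the 117 steps counted.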